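At the reactant end of the path there are two separate molecules, and no bond between them has started to change. The step is drawn as `CC[C:2]#[N+:5][N-:7]C.C[C@H](CC#N)[CH:9]=[O:1]>>CC[C:2]1=[N:5][N:7](C)[C@@H:9]([C@H](C)CC#N)[O:1]1`. As drawn, from left to right, this step is a 1,3-dipolar cycloaddition of a nitrile imine to a carbonyl group.

One partner is `CC[C:2]#[N+:5][N-:7]C`. Its reacting chain runs from C2 through N5 to N7. C2 carries an ethyl group and is drawn with a triple bond to N5. N5 carries a positive formal charge, and N7 carries a negative formal charge and a methyl group.

The other partner is `C[C@H](CC#N)[CH:9]=[O:1]`. Its carbonyl group is C9 double-bonded to O1. C9 also bears a hydrogen and a carbon that holds a methyl group and a cyanomethyl group. The cyano group has no labelled atom and stays as drawn in the product.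

Two bonds form, C2-O1 and N7-C9. O1-C9 drops to a single bond, and C2-N5 is drawn double on the product side. The product is `CC[C:2]1=[N:5][N:7](C)[C@@H:9]([C@H](C)CC#N)[O:1]1`. C2, N5, N7, C9 and O1 make up its ring of five atoms, and both formal charges are gone from the drawing.

To follow the path, two conventions are needed. For the energies, unless something else is named, an energy here is an electronic energy at B3LYP-D3(BJ)/def2-SVP in the gas phase and a barrier is counted from the complex of the two partners. For the bonds, bond orders are Wiberg bond orders in the IAO basis. How far apart do C2 and O1 stand, and N7 and C9, near the start of the stretch in which the bonds change? 2% into the stretch of the path in which the bonds change, the electronic energy at B3LYP-D3(BJ)/def2-SVP in the gas phase stands at 1.8 kcal/mol above the complex of the two partners; C2-O1 is 2.71 Å long (bond order 0.03), N7-C9 is 2.44 Å long (0.13).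

Where on that stretch does the transition state lie? The transition state comes at 48% of the stretch of the path in which the bonds change.

How high does the transition state stand? The calculation gives a barrier of 5.4 kcal/mol in electronic energy above the complex of the two partners at B3LYP-D3(BJ)/def2-SVP in the gas phase. Beside it stands a barrier of 5.0 kcal/mol in electronic energy above the complex of the two partners at ωB97M-V/def2-TZVP//B3LYP-D3(BJ)/def2-SVP in the gas phase.

How far have the two forming bonds come at the transition state? Early or late is judged here by the bond orders: on average the two forming bonds have come 28% of their way at the transition state (early under 40%, late over 60%), which makes it early; the place on the way, in per cent of the stretch, is a second measure. The path has a single stage.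

What do C2-O1 and N7-C9 look like on the other side of the transition state? 77% into the stretch of the path in which the bonds change, the electronic energy at B3LYP-D3(BJ)/def2-SVP in the gas phase stands at 9.2 kcal/mol below the complex of the two partners; C2-O1 is 1.85 Å long (bond order 0.61), N7-C9 is 1.65 Å long (0.81). The point at 77% of that stretch is not the path's end: its energy stands 36.5 kcal/mol above the minimum at the product end of the path. The calculation finds a reaction energy of -45.7 kcal/mol in electronic energy between the minima at the two ends of the path at B3LYP-D3(BJ)/def2-SVP in the gas phase.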